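The groups on and next to the reacting atoms can be read straight off the reaction as drawn: `C/[N+:8]([CH2-:9])=[CH:3]\c1ccc([N+](=O)[O-])cc1.FC(F)(F)[C:7]#[CH:1]>>C[N:8]1[CH2:9][C:7](C(F)(F)F)=[CH:1][C@@H:3]1c1ccc([N+](=O)[O-])cc1`. The step drawn here, read from left to right, is a 1,3-dipolar cycloaddition of an azomethine ylide to an alkyne. In the ylide `[CH2-:9]/[N+:8](C)=[CH:3]/c1ccc([N+](=O)[O-])cc1`, N8 bears a formal positive charge and a methyl group, and it is bonded to both carbon ends of the ylide. C9 is a methylene end with a formal negative charge, joined to N8 by a single bond as drawn. C3 is joined to N8 by a double bond and carries one hydrogen and a para-nitrophenyl group. The alkyne `[CH:1]#[C:7]C(F)(F)F` is trifluoropropyne: C7 bears the trifluoromethyl group, C1 bears one hydrogen, and a triple bond links the two. The product `C[N:8]1[CH2:9][C:7](C(F)(F)F)=[CH:1][C@@H:3]1c1ccc([N+](=O)[O-])cc1` is a dihydropyrrole, a five-membered ring with one nitrogen. Two bonds are new on the product side. C3-C1 forms between the carbon of the ylide that bears the aryl group and the carbon of the alkyne that bears hydrogen. C9-C7 forms between the methylene end and the carbon that bears the trifluoromethyl group. No bond breaks as drawn. The C1-C7 triple bond is drawn as a double bond in the product, the one double bond of the ring. The double bond at N8 in the ylide is a single bond to C3 in the product, and the formal charges on N8 and C9 are absent there. C3 carries four different substituents in the product, N8, C1, the hydrogen and the aryl group, and it is drawn as a stereocentre of defined configuration.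

A reaction energy is the difference between the separate, relaxed molecules of the two sides; the comparison is of electronic energies in the gas phase; one set of geometries, optimised at B3LYP-D3(BJ)/def2-SVP, serves both levels. The reaction energy of this step is -87.0 kcal/mol at M06-2X/def2-TZVP, -94.2 kcal/mol at ωB97M-V/def2-TZVP; that is a shift of -7.2 kcal/mol. For this class (482 counted steps), the shift has a median of -5.5 kcal/mol, eight of ten from -6.7 kcal/mol to -4.3 kcal/mol; this step, one of those counted, lies under that span. On a further step of the class, take 5.5 kcal/mol off the value at M06-2X/def2-TZVP, and the result estimates that step's reaction energy at ωB97M-V/def2-TZVP, give or take 1.2 kcal/mol, that span's farthest reach from its median; the margin tells how well the one level can stand in for the other in this class, not how accurate either is. Worked on this step, -87.0 kcal/mol less 5.5 kcal/mol makes -92.5 kcal/mol; at ωB97M-V/def2-TZVP the calculation gives -94.2 kcal/mol; the difference, 1.7 kcal/mol, is outside the margin.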